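A forecaster could see the drawn structures, the bonds that change, the level and the medium, but it could see no number of the calculation. The step on the page is `C[C@@H:1]1[CH:9]=[C:6](Br)[CH2:7][C:8](=O)[O:5]1>>C/[CH:1]=[CH:9]/[C:6](Br)=[CH2:7].O=[C:8]=[O:5]`. As drawn, from left to right, this step is a retro-hetero-Diels-Alder loss of carbon dioxide from a 3,6-dihydro-2-pyranone to a diene.

Start with the left side, the way a chemist reads a ring on paper. The ring has six atoms: C1, C9, C6, C7, C8 and O5. C1 carries the methyl group and is joined to the ring oxygen O5. C6 carries the bromine, and C9 and C6 share the ring's double bond. C8 is the carbonyl carbon, bonded to O5 and to C7. On the right of the arrow stand a diene with its bromine on C6 and a molecule of carbon dioxide holding C8 and O5. To get there, two bonds must break: C7-C8 and C1-O5. C7-C6 rises to a double bond, C9-C1 rises to a double bond, O5-C8 rises to a double bond, and C6-C9 drops to a single bond.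

The forecaster reasoned that a cyclic array of six electrons would make this fragmentation thermally allowed. It expected two strong sigma bonds to be largely broken before the new pi bonds and the carbon dioxide paid that cost back. Forming two fragments should trim the free-energy barrier through entropy. From these points the forecaster guessed a figure for the barrier.

The forecaster then turned to the two breaking bonds. It reasoned that the methyl group on C1 would ease the stretch of C1-O5 by bearing some positive character at C1. It thought that O5 would be a good leaving partner able to hold negative character on the incipient carbon dioxide. The bromine on C6 should act mainly by induction on C7 and make C7-C8 cleavage slightly less willing to carry charge. The forecaster concluded that C1-O5 would be the more advanced bond and that C7-C8 would trail it, and it guessed a length for each. It judged that both bonds would be stretched by a comparable fraction of their way to separation. The forecaster concluded that the transition state would be central.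

Now for the height of the climb. Energies are given in free energy (low modes after Grimme, 1 M) at PBE0-D3(BJ)/def2-SVP//B3LYP-D3(BJ)/def2-SVP in the gas phase, unless something else is named, and a barrier is counted from the reactant at its lowest located minimum. The step as a whole carries a reaction energy of -4.2 kcal/mol in free energy (low modes after Grimme, 1 M) between the separate, relaxed molecules of the two sides at PBE0-D3(BJ)/def2-SVP//B3LYP-D3(BJ)/def2-SVP in the gas phase. How high is the climb to get there? With the saddle point and the minima on both sides kept as optimised at B3LYP-D3(BJ)/def2-SVP, the barrier in free energy (low modes after Grimme, 1 M) above the reactant at its lowest located minimum in the gas phase comes to 32.5 kcal/mol at B3LYP-D3(BJ)/def2-SVP, 42.2 kcal/mol at M06-2X/6-31G(d), 40.1 kcal/mol at ωB97X-D/def2-SVP, 37.2 kcal/mol at ωB97X-D/def2-TZVP and 37.4 kcal/mol at PBE0-D3(BJ)/def2-SVP. The blind forecast of 37.0 kcal/mol for the barrier in free energy (low modes after Grimme, 1 M) above the reactant at its lowest located minimum at PBE0-D3(BJ)/def2-SVP//B3LYP-D3(BJ)/def2-SVP in the gas phase came out 0.4 kcal/mol too low, which counts as a hit.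

The calculation also tried a surrounding medium, with two continuum models for each of two media. Going from the gas phase to a conductor-like polarizable continuum model of acetonitrile at B3LYP-D3(BJ)/def2-SVP, in electronic energy, lowers the barrier, counted from the reactant at its lowest located minimum, by 2.9 kcal/mol; going from the gas phase to the SMD (solvation model based on density) continuum model of acetonitrile at B3LYP-D3(BJ)/def2-SVP, in electronic energy, lowers the barrier, counted from the reactant at its lowest located minimum, by 2.0 kcal/mol. Next comes the second medium. Going from the gas phase to a conductor-like polarizable continuum model of toluene at B3LYP-D3(BJ)/def2-SVP, in electronic energy, lowers the barrier, counted from the reactant at its lowest located minimum, by 1.4 kcal/mol; going from the gas phase to the SMD (solvation model based on density) continuum model of toluene at B3LYP-D3(BJ)/def2-SVP, in electronic energy, moves the barrier, counted from the reactant at its lowest located minimum, by 0.7 kcal/mol, which counts as about the same.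

Back to the bench chemist's question of which bonds give way, taking them one at a time. The optimised structures have C7-C8 at 1.52 Å at the reactant end of the path and C7-C8 at 1.74 Å at the transition state. The forecast of 2.05 Å for C7-C8 came out 0.31 Å too long. On the carbon-oxygen side the path has C1-O5 at 1.44 Å at the reactant end of the path and C1-O5 at 2.22 Å at the transition state. The forecast of 2.15 Å for C1-O5 came out 0.07 Å too short, which counts as a hit.

Lengths are one measure and bond orders another. The bond orders are of Wiberg's kind, in the IAO basis and the charges are IAO charges, at B3LYP-D3(BJ)/def2-SVP. The two breaking bonds stand at C7-C8 with a bond order of 0.64 at the transition state and C1-O5 with a bond order of 0.25. The bonds on their way to double bonds carry C7-C6 with a bond order of 1.26, C9-C1 with a bond order of 1.44 and O5-C8 with a bond order of 1.50. The double bond of the ring stands at C6-C9 with a bond order of 1.42. Across the whole step, the path runs in one stage. Counted as progress, C7-C8 has covered 33% of the way to its product bond order at the transition state, and C1-O5 has covered 73% of the way to its product bond order. That progress is more uneven than the comparable fractions that the forecaster expected for the two bonds. On average the two breaking bonds stand at 53% of their change in bond order. As for the shape of the saddle point, the blind forecast that the transition state would be central holds: the saddle point is central. For steps of this kind the more reliable ωB97M-V/def2-TZVP puts the reaction energy about 8 kcal/mol lower than PBE0-D3(BJ)/def2-SVP does, which would make it about -12 kcal/mol in free energy for this step.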